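Which bonds change in the step `COC(C[C:7]#[CH:2])OC.C[S:5][OH:3]>>COC(C/[CH:7]=[CH:2]/[S@:5](C)=[O:3])OC`, and what margin does a further step of its class call for?

In the alkyne `[CH:2]#[C:7]CC(OC)OC`, the terminal carbon C2 bears one hydrogen, and C7 bears a methylene group whose other neighbour is a carbon with two methoxy groups and one hydrogen. In the sulfenic acid `C[S:5][OH:3]`, S5 bears a methyl group and O3, and O3 bears H3. The step drawn here, read from left to right, is a syn addition of a sulfenic acid to an alkyne over five centres, giving the vinyl sulfoxide.

The product side holds one molecule, the vinyl sulfoxide `COC(C/[CH:7]=[CH:2]/[S@:5](C)=[O:3])OC`. Two bonds are new, C7-H3 and C2-S5, and one is gone, O3-H3: H3 passes from O3 to C7. C7-C2 is drawn triple in the alkyne and double in the product. In the product, C2 carries S5 and its own hydrogen, and C7 carries the former H3 and the methylene group. S5 and H3 stand on the same side of the double bond as drawn, with the methylene group on the opposite side. S5 is bonded to three atoms in the product: the methyl carbon, O3 and C2. Its link to O3 is drawn single in the acid and double in the product, and S5 is drawn as a stereocentre of one stated configuration.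

The energies are electronic, in the gas phase; the geometries come from B3LYP-D3(BJ)/def2-SVP and stay the same at both levels; a reaction energy is the difference between the separate, relaxed molecules of the two sides. From B3LYP-D3(BJ)/def2-SVP to ωB97M-V/def2-TZVP this step's reaction energy goes from -26.8 kcal/mol to -31.2 kcal/mol; the shift is -4.4 kcal/mol. Over 289 counted steps of this class, the median shift is -4.4 kcal/mol, with eight of ten between -5.1 kcal/mol and -2.8 kcal/mol; this step is among those counted and lies inside that span. For a further step of this class, the class's rule gives its reaction energy at ωB97M-V/def2-TZVP as the one at B3LYP-D3(BJ)/def2-SVP less 4.4 kcal/mol; the margin is 1.6 kcal/mol (how far the span above reaches from its median); such a margin covers the move from one level to the other and says nothing of the error left at the second. On this step -26.8 kcal/mol less 4.4 kcal/mol gives -31.2 kcal/mol, which is the value computed at ωB97M-V/def2-TZVP to the tenth.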